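Which bonds change in this step, `COc1ccc(/[CH:7]=[CH:8]/[CH2:6][N:2]=[N+:4]=[N-:3])cc1>>COc1ccc([C@H:7]([CH:8]=[CH2:6])[N:3]=[N+:4]=[N-:2])cc1`, and how high is its barrier?

Two bonds have to be dealt with: N3-C7 forms, and N2-C6 breaks. The step drawn here, read from left to right, is a [3,3]-sigmatropic shift of an allylic azide (Winstein rearrangement).

Take the reactant along its chain. C7 is the carbon attached to the benzene ring, and that ring carries a methoxy group para to C7. C7 is joined by a double bond to C8, with the ring and C6 drawn trans across it. C8 bears one hydrogen and C6, and C6 is a methylene carbon that holds the azide through N2. The azide is a chain of three nitrogens, N2, N4 and N3. N4, in the middle, carries the formal plus charge, N3, at the free end, carries the formal minus charge, and N2-N4 and N4-N3 are both drawn as double bonds.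

The nitrogen that gains a carbon partner is therefore N3, and the carbon that receives it is C7, at the other end of the three-carbon unit from C6. Along that unit, C6-C8 rises to a double bond and C8-C7 drops to a single bond. No bond of the benzene ring or the methoxy group changes.

In the product, C7 bears the ring, one hydrogen, a vinyl group ending in C6, and the azide through N3; it is a stereocentre, drawn as one enantiomer. The azide's free end is now N2, with the formal minus charge.

The geometries come from B3LYP-D3(BJ)/def2-SVP; the barriers, electronic energies in the gas phase, count from the reactant at its lowest located minimum. This step's barrier reads 24.6 kcal/mol at B3LYP-D3(BJ)/def2-SVP and 27.6 kcal/mol at ωB97M-V/def2-TZVP, a move by +3.0 kcal/mol. Over 46 steps of the class, computed alike, that change has a median of +2.6 kcal/mol; its middle eight tenths run from +2.3 kcal/mol to +3.3 kcal/mol: this step lies inside that span. A next step of this class computed alike: its barrier at B3LYP-D3(BJ)/def2-SVP plus the class's median, give or take 0.7 kcal/mol, is what to expect at ωB97M-V/def2-TZVP: it held in eight of ten or more of these steps. For this step the sum is 27.2 kcal/mol and the barrier at ωB97M-V/def2-TZVP 27.6 kcal/mol: 0.4 kcal/mol apart, within the allowance; without the median added the miss is 3.0 kcal/mol; this step is itself among the 46 steps counted.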